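What sits on the reacting atoms? In the diene `F/[CH:2]=[CH:5]/[CH:4]=[CH2:8]`, C2 bears a fluorine, C8 is an unsubstituted methylene end, and C5 and C4 lie between them. In the enal `O=C/[CH:7]=[CH:1]/c1ccco1`, C7 is bonded to the aldehyde carbon and C1 carries a furyl ring.

Which bonds must change to reach `O=C[C@H:7]1[CH2:8][CH:4]=[CH:5][C@@H:2](F)[C@@H:1]1c1ccco1`? C8-C7 forms and C2-C1 forms, so a carbocycle of six atoms closes. C4-C5 rises to a double bond. C8-C4 drops to a single bond, C5-C2 drops to a single bond, and C7-C1 drops to a single bond. The saddle point is endo, with the aldehyde carbonyl group s-cis to the C7-C1 double bond and the reacting atoms in a ring of six.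

How high would one place the barrier from the structures alone? The forecaster reasoned that the aldehyde would activate the enal, and that the furyl ring would give electron density back to the alkene. The forecaster judged that the fluorine should leave the diene roughly neutral in reactivity. It expected a barrier somewhat above that of a simple acrolein case.

And the reaction energy? The forecaster expected a strong release of energy, since two pi bonds would become two sigma bonds. It thought that the release would be tempered by the alkene's lost conjugation with furan and aldehyde, and that the neighbouring furyl and fluorine groups would take away something as well.

A convention comes before any value: unless something else is named, an energy here is an electronic energy at ωB97M-V/def2-TZVP on geometries from B3LYP-D3(BJ)/def2-SVP in the gas phase, and a barrier is counted from the separated molecules. For this saddle point the calculation gives a barrier in electronic energy above the separated molecules at ωB97M-V/def2-TZVP//B3LYP-D3(BJ)/def2-SVP in the gas phase that comes to 18.2 kcal/mol. The blind forecast of 25.0 kcal/mol for the barrier in electronic energy above the separated molecules at ωB97M-V/def2-TZVP//B3LYP-D3(BJ)/def2-SVP in the gas phase was 6.8 kcal/mol too high.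

Across the whole step the computed result is a reaction energy in electronic energy between the separate, relaxed molecules of the two sides at ωB97M-V/def2-TZVP//B3LYP-D3(BJ)/def2-SVP in the gas phase that comes to -41.3 kcal/mol. On that quantity, the blind forecast of -32.0 kcal/mol for the reaction energy in electronic energy between the separate, relaxed molecules of the two sides at ωB97M-V/def2-TZVP//B3LYP-D3(BJ)/def2-SVP in the gas phase was 9.3 kcal/mol too high.

What do other levels make of the same geometries? Set side by side, the barrier in electronic energy above the separated molecules in the gas phase, always with the saddle point and the minima on both sides as optimised at B3LYP-D3(BJ)/def2-SVP, comes to 12.3 kcal/mol at B3LYP-D3(BJ)/def2-SVP, 13.3 kcal/mol at M06-2X/6-31G(d), 10.3 kcal/mol at PBE0-D3(BJ)/def2-SVP, 20.8 kcal/mol at ωB97X-D/def2-TZVP and 18.2 kcal/mol at ωB97M-V/def2-TZVP. Against the geometry's own level, in electronic energy in the gas phase, the change from B3LYP-D3(BJ)/def2-SVP to PBE0-D3(BJ)/def2-SVP//B3LYP-D3(BJ)/def2-SVP lowers the barrier, counted from the separated molecules, by 2.1 kcal/mol. In the other direction, in electronic energy in the gas phase, the change from B3LYP-D3(BJ)/def2-SVP to ωB97X-D/def2-TZVP//B3LYP-D3(BJ)/def2-SVP raises the barrier, counted from the separated molecules, by 8.5 kcal/mol.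

What does a surrounding medium do? For toluene, going from the gas phase to a conductor-like polarizable continuum model of toluene at B3LYP-D3(BJ)/def2-SVP, in electronic energy, moves the barrier, counted from the separated molecules, by 1.0 kcal/mol, which counts as about the same. With the other model of that solvent, going from the gas phase to the SMD (solvation model based on density) continuum model of toluene at B3LYP-D3(BJ)/def2-SVP, in electronic energy, raises the barrier, counted from the separated molecules, by 1.2 kcal/mol. For acetonitrile, going from the gas phase to a conductor-like polarizable continuum model of acetonitrile at B3LYP-D3(BJ)/def2-SVP, in electronic energy, raises the barrier, counted from the separated molecules, by 1.8 kcal/mol. Finally, going from the gas phase to the SMD (solvation model based on density) continuum model of acetonitrile at B3LYP-D3(BJ)/def2-SVP, in electronic energy, raises the barrier, counted from the separated molecules, by 1.5 kcal/mol.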